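`C[C:1](C)=[C:4]=O.CC(C)[CH:8]=[C:6]=O`

Two methyl groups sit on C1 of `C[C:1](C)=[C:4]=O`. C1 carries no hydrogen and is double-bonded to C4, and C4 holds a doubly bonded oxygen. The other molecule, `CC(C)[CH:8]=[C:6]=O`, has an isopropyl group and one hydrogen on C8. C8 is double-bonded to C6, and C6 again holds a doubly bonded oxygen. Both molecules are ketenes: an end carbon with alkyl substituents, joined to a carbon that has two double bonds, one to carbon and one to oxygen.

Which atoms end up joined? The reaction as drawn is `C[C:1](C)=[C:4]=O.CC(C)[CH:8]=[C:6]=O>>CC(C)[C@@H:8]1[C:4](=O)[C:1](C)(C)[C:6]1=O`. Each end carbon meets the oxygen-bearing carbon of the other molecule, so two bonds form, C1-C6 and C4-C8. No bond breaks outright.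

What becomes of the carbon-carbon double bonds? C1-C4 drops to a single bond, and C8-C6 drops to a single bond. The carbon-oxygen double bonds at C4 and C6 are still there in the product as drawn.

What does the product look like? Walking round it from C1 leads to C4, then C8, then C6, and back to C1: a ring of four carbon atoms, two from each ketene. C4 and C6 are bonded to C1 and to C8 and have no bond to each other, so each ketone carbon stands between the two substituted carbons. C1 keeps both methyl groups, and C8 keeps its isopropyl group and its hydrogen.

Does any drawn structure carry a formal charge? None does: both ketenes and the ring product are neutral on every atom.

Each number in a solvent rests on single points at the gas-phase geometries, in electronic energy at B3LYP-D3(BJ)/def2-SVP, and is set against the gas phase; the barrier is counted from the complex of the two partners; up to 0.5 kcal/mol counts as about the same. In the calculation, this step has a barrier of 17.8 kcal/mol in the gas phase. For acetonitrile, the conductor-like model lowers the barrier by 5.8 kcal/mol; SMD lowers it by 5.8 kcal/mol. For toluene, the conductor-like model lowers the barrier by 3.0 kcal/mol; SMD lowers it by 2.6 kcal/mol. Acetonitrile leaves the barrier 2.8 kcal/mol below where toluene leaves it, both in the conductor-like model.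

Charges are IAO charges. The labelled atoms are C1 and C8, the end carbons with the alkyl groups, and C4 and C6, the carbons with the oxygens; at them C1-C6 and C4-C8 form, and C1-C4 and C8-C6 each drop to a single bond. At the transition state the labelled atoms bear 0.12 e less charge, signs aside, than at the reactant end of the path. In every 100 steps computed alike whose labelled atoms bear over 0.10 e less charge, signs aside, at the transition state, acetonitrile in the conductor-like model lowers the barrier in 31, raises it in 33 and leaves it about the same in 36: this step belongs to the 31 with the lower barrier; in SMD acetonitrile lowers this step's barrier.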